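`C[c:3]1[n:7][n:1][cH:6][n:10][n:2]1.CC(C)[C:4]#[CH:5]>>CC(C)[C:4]1=[CH:5][C@H:6]2[N:1]=[N:7][C@:3]1(C)[N:2]=[N:10]2`

`C[c:3]1[n:7][n:1][cH:6][n:10][n:2]1.[CH:4]#[CH:5]>>C[C@@:3]12[N:7]=[N:1][C@@H:6]([N:10]=[N:2]1)[CH:5]=[CH:4]2`

As drawn, from left to right, either reaction is a Diels-Alder reaction of an azine with an alkyne.

What stays the same in the isopropyl member and the hydrogen member is the azine, a tetrazine: a six-membered ring of four nitrogen atoms and two carbon atoms. Round the ring the atoms run C3, N7, N1, C6, N10, N2; C3 carries a methyl group and C6 a hydrogen. The partner in each member is an alkyne with the triple bond C4-C5, and C5 carries a hydrogen. The changes of bonds as drawn are also the same. Two bonds form, C3-C4 and C6-C5, and the alkyne joins the ring at C3 and C6. No bond breaks as drawn. C4-C5 drops to a double bond. C3-N2, C3-N7, N10-C6 and N1-C6 each drop to a single bond, while N2-N10 and N7-N1 each rise to a double bond. The one changed group stands on C4: an isopropyl group in the isopropyl member, a hydrogen in the hydrogen member. C4 is itself a reacting atom, an end of the new bond C3-C4, and C3 is the atom that bears the methyl group. Each product is bicyclic, with C3 and C6 as bridgeheads linked by three bridges of two atoms each: N7-N1, N2-N10 and C4-C5.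

The level and the medium stay the same throughout: B3LYP-D3(BJ)/def2-SVP, in the gas phase; each structure is optimised at B3LYP-D3(BJ)/def2-SVP, and the harmonic frequencies are computed on it at the same level; a barrier means, for both members, the height above the separated molecules; no lower barrier is named where the two lie within 1.0 kcal/mol; a free energy here means 298.15 K and an ideal gas at 1 atm for every molecule; at the saddle point the two molecules move as one: of two molecules' translation and rotation only one molecule's is left, and the free energy counts that loss where the electronic energy does not.

The isopropyl member's barrier stands at 14.4 kcal/mol and the hydrogen member's at 14.2 kcal/mol in electronic energy; the gap, 0.2 kcal/mol, is too close to call.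

The barriers in free energy are 30.3 kcal/mol for the isopropyl member and 27.7 kcal/mol for the hydrogen member; the hydrogen member's is the lower by 2.6 kcal/mol.

With the change of the kind of energy the isopropyl member's barrier moves by +15.9 kcal/mol and the hydrogen member's by +13.5 kcal/mol; the gap, the hydrogen member's barrier less the isopropyl member's, goes from -0.2 kcal/mol to -2.6 kcal/mol: a move of 2.4 kcal/mol.

Taking the counted pairs of the class together, 100 pairs of 84 reactions, a barrier's move has a median size of 13.5 kcal/mol, a gap's move one of 1.2 kcal/mol, and eight of ten gaps move by no more than 1.8 kcal/mol; where the gap is called in electronic energy, in 46 pairs, the order holds in free energy in 28, turns in 1 and is too close to call in 17; the class's count takes in this pair too.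

If a further pair of this class is in question, carry the gap over from electronic energy to free energy unchanged and allow 1.8 kcal/mol, which covers eight cases of ten; a barrier by itself moves by 13.5 kcal/mol in the median, at least twice as far as a gap (1.2 kcal/mol); what is counted is what the change of the kind of energy does to a pair's gap, not the error of the harmonic treatment.

This pair's own move of the gap, 2.4 kcal/mol, lies beyond the 1.8 kcal/mol that covers eight cases of ten; too close to call in electronic energy, the pair's order is called in free energy: the hydrogen member has the lower barrier.

How often such an estimate holds was counted on some computed cases of the class; for further cases it may hold less often.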